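Let us start with the drawing, class: `NC(O)[CH2:2][O:9][C-:6]=[NH2+:5]>>NC(O)[CH:2]1[CH:6]([NH2:5])[O:9]1`. Look at what sits around the reacting atoms. C2 is a methylene carbon that carries H2. On one side it is bonded to a carbon bearing an amino group and a hydroxyl group, on the other side to the ether oxygen O9. O9 in turn is bonded to C6, which is drawn with a formal negative charge and a double bond to N5. N5 carries two hydrogens and a formal positive charge. C6 has no hydrogen of its own.

What has to happen to reach `NC(O)[CH:2]1[O:9][CH:6]1[NH2:5]`? Read the product. The former H2 now sits on C6, so C2-H2 breaks and C6-H2 forms. C2 and C6 are now joined, so C2-C6 is a new bond. C2, C6 and O9 are then all linked to one another, so the product as drawn holds a three-membered ring with one oxygen in it. In the same step C6-N5 drops to a single bond, and both formal charges are gone: N5 ends as a plain amino group on the ring carbon. The carbon with the amino and hydroxyl groups is a bystander and stays attached to C2 throughout.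

And the saddle point? There, three of the five named atoms form a ring, and a bond that changes lies outside that ring.

Now the questions that the drawing leaves open. How high is the barrier of this step? What does the reaction energy come to? And what does the number become when other levels are applied to the same structures? You need a convention to talk about energies at all: what follows is electronic energy at B3LYP-D3(BJ)/def2-SVP in the gas phase wherever nothing else is named, with each barrier counted from the minimum at the reactant end of the path.

At the geometry's own level the step has a barrier of 47.6 kcal/mol in electronic energy above the minimum at the reactant end of the path at B3LYP-D3(BJ)/def2-SVP in the gas phase. For the two ends of the path, the same calculation yields a -12.8 kcal/mol reaction energy in electronic energy between the minima at the two ends of the path at B3LYP-D3(BJ)/def2-SVP in the gas phase.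

What does the dispersion term contribute? Take it away and you have a barrier of 48.9 kcal/mol in electronic energy above the minimum at the reactant end of the path at B3LYP/def2-SVP//B3LYP-D3(BJ)/def2-SVP in the gas phase. Stated as a difference, at B3LYP-D3(BJ)/def2-SVP, in electronic energy, the D3(BJ) dispersion term lowers the barrier, counted from the minimum at the reactant end of the path, by 1.3 kcal/mol.

Next come the two levels with the triple-zeta basis set. The first of them gives a barrier of 51.5 kcal/mol in electronic energy above the minimum at the reactant end of the path at M06-2X/def2-TZVP//B3LYP-D3(BJ)/def2-SVP in the gas phase, and with it a -14.2 kcal/mol reaction energy in electronic energy between the minima at the two ends of the path at M06-2X/def2-TZVP//B3LYP-D3(BJ)/def2-SVP in the gas phase. As for the shift, going from B3LYP-D3(BJ)/def2-SVP to M06-2X/def2-TZVP//B3LYP-D3(BJ)/def2-SVP, in electronic energy in the gas phase, raises the barrier, counted from the minimum at the reactant end of the path, by 4.0 kcal/mol.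

What about the remaining level? Here you find a barrier of 52.3 kcal/mol in electronic energy above the minimum at the reactant end of the path at ωB97M-V/def2-TZVP//B3LYP-D3(BJ)/def2-SVP in the gas phase, alongside a -12.4 kcal/mol reaction energy in electronic energy between the minima at the two ends of the path at ωB97M-V/def2-TZVP//B3LYP-D3(BJ)/def2-SVP in the gas phase. Set against the starting value, going from B3LYP-D3(BJ)/def2-SVP to ωB97M-V/def2-TZVP//B3LYP-D3(BJ)/def2-SVP, in electronic energy in the gas phase, raises the barrier, counted from the minimum at the reactant end of the path, by 4.7 kcal/mol.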